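Notes to self on the diene and the aldehyde, worked from the drawings. The diene is `COC/[CH:1]=[CH:7]/[CH:8]=[CH:9]/C`: a chain of four carbons, C1, C7, C8, C9, with one double bond between C1 and C7 and another between C8 and C9. Its two ends differ. C1 carries the methoxymethyl group, C9 carries a methyl group, and the inner carbons C7 and C8 carry one hydrogen each. The aldehyde is `FC(F)C[CH:3]=[O:2]`: C3 is the carbonyl carbon, O2 its oxygen, and C3 carries a difluoroethyl chain with both fluorines on the end carbon of that chain.

Each diene end has to bond to one end of the carbonyl, and the new ring holds C1, C7, C8, C9, C3 and O2, six atoms. On the drawn structures C3-O2 drops to a single bond, C1-C7 and C8-C9 each drop to a single bond, and C7-C8 rises to a double bond.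

There are two ways to pair the ends. Paths 1 and 2 form C9-C3 and C1-O2, as in `COC/[CH:1]=[CH:7]/[CH:8]=[CH:9]/C.FC(F)C[CH:3]=[O:2]>>COC[C@H:1]1[CH:7]=[CH:8][C@@H:9](C)[C@H:3](CC(F)F)[O:2]1`. Paths 3 and 4 form C1-C3 and C9-O2, as in `COC/[CH:1]=[CH:7]/[CH:8]=[CH:9]/C.FC(F)C[CH:3]=[O:2]>>COC[C@@H:1]1[CH:7]=[CH:8][C@H:9](C)[O:2][C@@H:3]1CC(F)F`. Within each pair the bonds are the same and the name differs: path 1 is endo and path 2 exo, path 3 is endo and path 4 exo. Path 1 ends at `COC[C@@H]1C=C[C@H](C)[C@H](CC(F)F)O1`, path 2 at `COC[C@H]1C=C[C@@H](C)[C@H](CC(F)F)O1`, path 3 at `COC[C@@H]1C=C[C@H](C)O[C@@H]1CC(F)F` and path 4 at `COC[C@@H]1C=C[C@H](C)O[C@H]1CC(F)F`.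

From the structures alone, one would expect the size of the groups to decide the fork. The forecaster reasoned that neither end group would polarise the diene strongly. The forecaster reasoned that C3 with its chain would close less readily onto C1 than onto C9, given the larger group on C1. The forecaster expected that paths 1 and 2 would lie below paths 3 and 4. The forecaster argued that the saturated chain would offer no pi system to an endo approach. The forecaster expected that the exo path of each pair would lie below its endo partner.

What follows is electronic energy at ωB97M-V/def2-TZVP on geometries from B3LYP-D3(BJ)/def2-SVP in the gas phase, with each barrier counted from the separated molecules, wherever nothing else is named. For the ordering of the four paths, the blind forecast that the barriers would rise in the order path 2, path 1, path 4 and path 3 does not hold: in rising order of the barrier in electronic energy above the separated molecules at ωB97M-V/def2-TZVP//B3LYP-D3(BJ)/def2-SVP in the gas phase: path 3, 20.6 kcal/mol, and path 1, 21.2 kcal/mol, about the same; path 4, 22.6 kcal/mol, and path 2, 23.1 kcal/mol, about the same.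

Take path 3 and path 1 as a pair: the barrier in electronic energy above the separated molecules at ωB97M-V/def2-TZVP//B3LYP-D3(BJ)/def2-SVP in the gas phase of path 3 and that of path 1 lie 0.6 kcal/mol apart, which counts as about the same. Path 3 and path 1 lie too close to name a winner. Within the pair of paths that form C1-C3, the barrier in electronic energy above the separated molecules at ωB97M-V/def2-TZVP//B3LYP-D3(BJ)/def2-SVP in the gas phase of path 3 lies 2.0 kcal/mol below that of path 4. Across the fork, the barrier in electronic energy above the separated molecules at ωB97M-V/def2-TZVP//B3LYP-D3(BJ)/def2-SVP in the gas phase of path 3 lies 2.5 kcal/mol below that of path 2. The series as a whole spans a range of 2.5 kcal/mol between the lowest and the highest value of the barrier in electronic energy above the separated molecules at ωB97M-V/def2-TZVP//B3LYP-D3(BJ)/def2-SVP in the gas phase in the series.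

Now the saddle points themselves, each with the reacting atoms in a ring of six. The bond orders are of Wiberg's kind, in the IAO basis and the charges are IAO charges, at B3LYP-D3(BJ)/def2-SVP. The transition state is central in all four paths. The endo path 1 has 2.04 Å for C9-C3 and 2.06 Å for C1-O2 at the transition state of path 1. Its exo partner, path 2, has 2.04 Å for C9-C3 and 2.04 Å for C1-O2 at the transition state of path 2. Turning to the other pairing of the ends, path 4 shows 2.06 Å for C1-C3 and 2.03 Å for C9-O2 at the transition state of path 4. Path 3 shows 1.99 Å for C1-C3 and 2.07 Å for C9-O2 at the transition state of path 3, and at the transition state of path 3, C1-C3 is further along than C9-O2.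

Next, the charges on the diene ends, path by path. Path 1 has -0.13 e on C9 at the transition state of path 1 beside 0.01 e on C1. Path 2 has -0.14 e on C9 at the transition state of path 2 beside 0.01 e on C1. Path 3 has -0.14 e on C1 at the transition state of path 3 beside 0.04 e on C9. Path 4 has -0.17 e on C1 at the transition state of path 4 beside 0.04 e on C9. On the carbonyl atoms, path 1 carries 0.15 e on C3 at the transition state of path 1 and -0.48 e on O2, and path 3 carries 0.16 e on C3 at the transition state of path 3 and -0.49 e on O2.

Last come the four ring products, in rising order of the reaction energy in electronic energy between the separate, relaxed molecules of the two sides at ωB97M-V/def2-TZVP//B3LYP-D3(BJ)/def2-SVP in the gas phase: path 3, -31.8 kcal/mol; path 2, -29.7 kcal/mol, and path 1, -29.4 kcal/mol, and path 4, -29.0 kcal/mol, about the same.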